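How far apart do the barriers of this step lie in the two kinds of calculation, and what margin do I allow on a next step of its kind?

Let us begin with the groups at the reacting atoms, as drawn in `C#CC[C:4](=O)[C:1]#[N:2]>>C#CC[C:4](=O)[N+:2]#[C-:1]`: C4 is a carbonyl carbon, and besides its oxygen it holds a methylene group and the cyano group, the latter through C1. The bonds that change in this step: a carbon-nitrogen bond forms and a carbon-carbon bond breaks; the members of its class, steps that start from one molecule, drawn from two public data sets and recomputed here, share this pattern. In the steps of one class the same bonds change and the same ones share an atom; the members have at most 10 non-hydrogen atoms.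

The reactant is an acyl cyanide, with a terminal alkyne joined through the methylene group to the carbonyl carbon. In it, C1 is bonded to C4 and triple-bonded to N2, and N2 has no other neighbour and no formal charge. The product is an isomer of the reactant, an acyl isocyanide. The bond C4-C1 breaks and the new bond C4-N2 forms in the same step, both at the carbonyl carbon. The reacting atoms are C4, C1 and N2, and at the saddle point they form a ring of three atoms. In the product, N2 stands between C4 and C1 and bears a formal positive charge, while C1 is terminal, bonded to N2 alone, and bears a formal negative charge.

On geometries from B3LYP-D3(BJ)/def2-SVP throughout: electronic energies in the gas phase, with barriers from the minimum at the reactant end of the path. The barrier of this step: 40.4 kcal/mol at M06-2X/def2-TZVP; 39.9 kcal/mol at ωB97M-V/def2-TZVP; the move, -0.5 kcal/mol. Over 297 steps of the class, computed alike, that change has a median of -0.6 kcal/mol; its middle eight tenths run from -1.4 kcal/mol to +2.3 kcal/mol: this step lies inside that span. The class's median move, -0.6 kcal/mol, is smaller than the allowance, so it is the allowance that counts; for a next step computed alike expect the barrier at ωB97M-V/def2-TZVP within 2.9 kcal/mol of its barrier at M06-2X/def2-TZVP plus the class's median: eight of ten or more of the counted steps lay inside. With nothing added this step's barrier at M06-2X/def2-TZVP lies 0.5 kcal/mol from the one at ωB97M-V/def2-TZVP; the class's median brings it to 39.8 kcal/mol, which is 0.1 kcal/mol off: within the allowance. This step belongs to the 297 steps counted.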